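Two bonds have to break in `COC(=O)[C:3]1=[CH:9][C@@H:1]2[C@@H](C3CC3)C[C@H:2]1[O:6][C:5]2=O>>COC(=O)[C:3]1=[CH:2]C[C@H](C2CC2)[CH:1]=[CH:9]1.O=[C:5]=[O:6]`, and they are C1-C5 and C2-O6. The step drawn here, read from left to right, is a retro-Diels-Alder loss of carbon dioxide from the bicyclic adduct of a 2-pyrone and an alkene.

What is the reactant? `COC(=O)[C:3]1=[CH:9][C@H:1]2[C:5](=O)[O:6][C@@H:2]1C[C@@H]2C1CC1` is a bicycle with C1 and C2 as its bridgeheads. Three bridges of two atoms run between them: C9 and C3, joined by a double bond; C5 and O6; and a saturated pair, in which a carbon carrying a cyclopropyl group stands on C1 and a methylene stands on C2. Every ring of the bicycle has six atoms.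

What sits at the reacting atoms? C1 bears one hydrogen and is bonded to C9, to C5 and to the carbon carrying the cyclopropyl group. C2 bears one hydrogen and is bonded to C3, to O6 and to the methylene. C5 carries a carbonyl oxygen beside O6, and C3 carries the methyl ester group.

What leaves, and what is new? C5 and O6 depart as carbon dioxide, `O=[C:5]=[O:6]`, and O6-C5 rises to a double bond. The remaining ring is `COC(=O)[C:3]1=[CH:2]C[C@H](C2CC2)[CH:1]=[CH:9]1`, a six-membered carbocycle. In it C1-C9 rises to a double bond, C3-C2 rises to a double bond, and C9-C3 drops to a single bond. C1 now bears its hydrogen on a ring double bond, and so does C2.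

Counted from the reactant at its lowest located minimum: electronic energies, gas phase, geometries from B3LYP-D3(BJ)/def2-SVP throughout. Between B3LYP/def2-SVP and B3LYP-D3(BJ)/def2-SVP this step's barrier moves by -0.5 kcal/mol: from 32.5 kcal/mol to 32.0 kcal/mol. For that change the class's median is -0.3 kcal/mol over 244 steps computed alike; eight of ten lie between -0.7 kcal/mol and +0.2 kcal/mol; this step lies inside that span. -0.3 kcal/mol: so small is the class's median move between B3LYP/def2-SVP and B3LYP-D3(BJ)/def2-SVP; for a next step of this class computed alike the allowance is what matters, 0.5 kcal/mol around the barrier at B3LYP/def2-SVP with the median added; eight of ten or more of the counted steps lay inside. If nothing is added, this step's barrier at B3LYP/def2-SVP is 0.5 kcal/mol off the one at B3LYP-D3(BJ)/def2-SVP; with the median added the sum reads 32.2 kcal/mol and misses by 0.2 kcal/mol: within the allowance. This step is one of the 244 steps counted.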